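`C[C:5](=[N:4]/N)/[N:7]=[C:3](\C)N`

Look at the chain of four atoms with me. The forecaster reasoned that N4, C5, N7 and C3 make up one conjugated chain of four atoms, and that joining its two ends should amount to an electrocyclic closure. You can read the bookkeeping off the drawing yourself. The reactant is `C[C:5](=[N:4]/N)/[N:7]=[C:3](\C)N` and the product is `C[C:5]1=[N:7][C:3](C)(N)[N:4]1N`. The C3-N4 bond forms, and a ring of four atoms closes. C3-N7 drops to a single bond. C5-N7 rises to a double bond. C5-N4 drops to a single bond. N4 bears an amino group, and C3 bears a methyl group and an amino group.

What would such a closure cost? The forecaster argued that a ring this small should be expensive to make, that the delocalisation along the chain would be given up, and that the chain ends would have to twist toward each other. It reasoned that C3 would have to leave its flat arrangement and pyramidalise. The forecaster thought that the lone pairs of the two amino groups should repel each other at the new bond, and that the methyl group on C3 would get in the way of the approach. On the helpful side, the forecaster pictured N7 taking up the negative character that develops, and it thought N4 should be a reasonable nucleophile. The forecaster concluded that the cost of the ring should outweigh this help in the barrier.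

Where would the transition state lie? The forecaster expected a product lying above the reactant, and it inferred that the transition state should come late, with the ring already taking shape. The forecaster judged that C3-N4 should then be pulled in below a mere contact distance, though it would still be longer than the finished single bond.

Now to the calculation. What does the saddle point look like? The reacting atoms form a ring of four atoms there, and the calculation gives a single imaginary frequency of 518i cm-1. For the new bond it gives a C3-N4 distance of 2.17 Å at the transition state, to be set beside a C3-N4 distance of 1.54 Å at the product end of the path. How far has the bonding gone? A word on definitions: the bond orders are of Wiberg's kind, in the IAO basis and the charges are IAO charges, at B3LYP-D3(BJ)/def2-SVP. The calculation finds C3-N4 with a bond order of 0.35 at the transition state, and C3-N4 stands at 39% of its change in bond order. Around the ring it finds C3-N7 with a bond order of 1.15, C5-N7 with a bond order of 1.58 and C5-N4 with a bond order of 1.26. As for the course of events, along the path the bonds change in one stage. What about the charges at the two ends of the new bond? On the nitrogen the calculation puts a charge of -0.24 e on N4 at the reactant end of the path and a charge of -0.39 e on N4 at the transition state. On the carbon it puts a charge of 0.29 e on C3 at the reactant end of the path and a charge of 0.33 e on C3 at the transition state.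

How high is the climb? Here is the convention: the level is ωB97M-V/def2-TZVP//B3LYP-D3(BJ)/def2-SVP in the gas phase and the energies are given in electronic energy, unless something else is named; a barrier is counted from the minimum at the reactant end of the path. The calculation gives a barrier of 55.6 kcal/mol in electronic energy above the minimum at the reactant end of the path at ωB97M-V/def2-TZVP//B3LYP-D3(BJ)/def2-SVP in the gas phase. For the whole step it gives a reaction energy of 22.6 kcal/mol in electronic energy between the minima at the two ends of the path at ωB97M-V/def2-TZVP//B3LYP-D3(BJ)/def2-SVP in the gas phase.

You can now go through the items one at a time. On the length of the new bond: the blind forecast of 1.92 Å for C3-N4 at the transition state came out 0.25 Å too short. On the place of the saddle point along the path: the blind forecast that the transition state would be late does not hold: this is an early transition state. On the barrier: the blind forecast of 39.0 kcal/mol for the barrier in electronic energy above the minimum at the reactant end of the path at ωB97M-V/def2-TZVP//B3LYP-D3(BJ)/def2-SVP in the gas phase came out 16.6 kcal/mol too low.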